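Take a look at `CO[C:9]1=[C:7](OC)[C@H:2](OC)[C:3]1=O` and read it as drawn. You have a four-membered ring with a ketone group in it. Now go round the atoms. C3 carries the carbonyl oxygen. C2, next to it, carries one hydrogen and one methoxy group. C7 and C9 are joined by the ring double bond, each carries a methoxy group, and C9 links back to C3.

Which bonds change? C3-C2 breaks, and the ring opens. C7-C2 rises to a double bond, C3-C9 rises to a double bond, and C9-C7 drops to a single bond. C3 ends up as the central carbon of a ketene. The whole change, drawn with labels, is `CO[C:9]1=[C:7](OC)[C@H:2](OC)[C:3]1=O>>CO[C:9](/[C:7](OC)=[CH:2]/OC)=[C:3]=O`.

Where is the fork, then? Both paths change the same bonds, and each goes by the name of the alkene it gives: the Z-alkene `CO/[CH:2]=[C:7](\OC)[C:9](=[C:3]=O)OC` or the E-alkene `CO/[CH:2]=[C:7](/OC)[C:9](=[C:3]=O)OC`. The two products differ in the arrangement about the C7-C2 double bond.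

What would you expect from the structures alone? The forecaster reasoned that the paths would differ in the sense of rotation at C2. It reasoned that a methoxy group turning outward would give the Z-alkene, and that one turning inward would give the E-alkene. The forecaster thought that an inward methoxy group would suffer a repulsive overlap of its lone pairs with the termini of the opening system. It argued that an outward methoxy group should avoid that overlap and should help C2 as positive character develops there. The hydrogen on C2 was thought to be the natural inward group. The forecaster expected that the Z-alkene path would have the lower barrier. The forecaster judged that the ketene character of the opening would temper the gap, and it guessed a single figure for its size.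

The level is ωB97M-V/def2-TZVP//B3LYP-D3(BJ)/def2-SVP in the gas phase and the energies are given in electronic energy, unless something else is named; a barrier is counted from the reactant at its lowest located minimum. On the order of the two paths, the blind forecast that the Z-alkene path would have the lower barrier holds: the barrier in electronic energy above the reactant at its lowest located minimum at ωB97M-V/def2-TZVP//B3LYP-D3(BJ)/def2-SVP in the gas phase on the Z-alkene path, 29.6 kcal/mol, is lower than that on the E-alkene path, 39.0 kcal/mol. The blind forecast of 6.0 kcal/mol for the gap by which the Z-alkene path would lie below the other, both barriers taken in electronic energy above the reactant at its lowest located minimum at ωB97M-V/def2-TZVP//B3LYP-D3(BJ)/def2-SVP in the gas phase, came out 3.4 kcal/mol too small.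

What do the two saddle points look like? Start with C3-C2, the bond that breaks. The bond orders are of Wiberg's kind, in the IAO basis, at B3LYP-D3(BJ)/def2-SVP. You find C3-C2 measuring 2.24 Å at the Z-alkene transition state, and C3-C2 has covered 68% of the way to its product bond order. Turn to the other path, where the optimised structure has C3-C2 measuring 2.27 Å at the E-alkene transition state, and C3-C2 has covered 66% of the way to its product bond order. Where on the way does that put them? The transition state is late in both paths. Set side by side, the share of its change in bond order that C3-C2 has made at the E-alkene transition state, 66%, and that at the Z-alkene transition state, 68%, are about the same.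

With both saddle points in view, what of the two paths? The Z-alkene path is favoured over the E-alkene path, of the paths computed, and the barrier in electronic energy above the reactant at its lowest located minimum at ωB97M-V/def2-TZVP//B3LYP-D3(BJ)/def2-SVP in the gas phase of the Z-alkene path lies 9.4 kcal/mol below that of the E-alkene path.

And the products of the two paths? The reaction energy in electronic energy between the separate, relaxed molecules of the two sides at ωB97M-V/def2-TZVP//B3LYP-D3(BJ)/def2-SVP in the gas phase on the E-alkene path, 17.5 kcal/mol, and that on the Z-alkene path, 18.0 kcal/mol, are about the same.

Last, look at the barriers at the level of the geometries: the barrier in electronic energy above the reactant at its lowest located minimum at B3LYP-D3(BJ)/def2-SVP in the gas phase on the E-alkene path, 33.0 kcal/mol, is higher than that on the Z-alkene path, 23.8 kcal/mol.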